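`CC(C)/[CH:1]=[S+:4]/[O-:5].C[C:7](C1CC1)=[CH2:6]`

The two reactions share one partner, `CC(C)/[CH:1]=[S+:4]/[O-:5]`, in which the carbon C1 carries an isopropyl group and is joined through S4 to the terminal oxygen O5. The other partner is an alkene with a bare methylene end, C6, and a second carbon, C7, that carries a methyl group and one further group: a cyclopropyl ring in `[CH2:6]=[C:7](C)C1CC1` and a 3-furyl ring in `[CH2:6]=[C:7](C)c1ccoc1`. That group is the one change, and it sits directly on C7, an atom that gains a bond. Two bonds form, C1-C7 and O5-C6. The product is a ring of five atoms: C1, S4, O5, C6 and C7. At the transition state the reacting atoms form a ring of five atoms, in the exo arrangement, in both members. Endo and exo go by the alkene's methyl group here, and not by the group that is varied.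

From the structures, the forecaster reasoned that both groups should support electron deficiency at C7. The 3-furyl ring was expected to conjugate with the alkene and lower its empty orbital. That should improve the match with the filled orbital of the partner centred on oxygen. The cyclopropyl ring was thought to help only once bonding had begun, though it might stabilise a cation somewhat more strongly. The forecaster concluded that the 3-furyl member would have the lower barrier.

Unless something else is named, an energy here is an electronic energy at ωB97M-V/def2-TZVP on geometries from B3LYP-D3(BJ)/def2-SVP in the gas phase, and a barrier is counted from the separated molecules. As to the direction of the effect, the blind forecast that the 3-furyl member would have the lower barrier holds: the barrier in electronic energy above the separated molecules at ωB97M-V/def2-TZVP//B3LYP-D3(BJ)/def2-SVP in the gas phase for the cyclopropyl member, 23.3 kcal/mol, is higher than that for the 3-furyl member, 20.7 kcal/mol. The blind forecast of 1.5 kcal/mol for the gap by which the 3-furyl member would lie below the other, both barriers taken in electronic energy above the separated molecules at ωB97M-V/def2-TZVP//B3LYP-D3(BJ)/def2-SVP in the gas phase, came out 1.1 kcal/mol too small, which counts as a hit. With the 3-furyl ring in place of the cyclopropyl ring on C7, the barrier in electronic energy above the separated molecules at ωB97M-V/def2-TZVP//B3LYP-D3(BJ)/def2-SVP in the gas phase of the 3-furyl member lies 2.6 kcal/mol below that of the cyclopropyl member. Alongside these values, the barrier in electronic energy above the separated molecules at B3LYP-D3(BJ)/def2-SVP in the gas phase for the 3-furyl member, 8.6 kcal/mol, is lower than that for the cyclopropyl member, 11.5 kcal/mol.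

The question now moves to the transition state, and to the bond that reaches the substituted carbon. There, C1-C7 at the transition state of the cyclopropyl member, 2.26 Å, is shorter than that bond at the transition state of the 3-furyl member, 2.34 Å. At the other forming bond, O5-C6 at the transition state of the cyclopropyl member, 2.07 Å, is longer than that bond at the transition state of the 3-furyl member, 1.98 Å.

For the progress of the bonds, the bond orders are of Wiberg's kind, in the IAO basis, at B3LYP-D3(BJ)/def2-SVP. The mean share of their change in bond order that the two forming bonds have made at the transition state of the cyclopropyl member, 38%, and that at the transition state of the 3-furyl member, 39%, are about the same. Taken bond by bond, O5-C6 and C1-C7 are about equally far along at the transition state of the cyclopropyl member. As for how evenly the two bonds change, the synchronicity at the transition state of the cyclopropyl member, 0.99, is larger than that at the transition state of the 3-furyl member, 0.87. On the place along the path, the transition state is early in both members. At the end of the step, the reaction energy in electronic energy between the separate, relaxed molecules of the two sides at ωB97M-V/def2-TZVP//B3LYP-D3(BJ)/def2-SVP in the gas phase for the cyclopropyl member, -31.7 kcal/mol, and that for the 3-furyl member, -31.6 kcal/mol, are about the same.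

Which distance at the transition state goes along with the barrier in this pair?

In this pair the lower barrier in electronic energy above the separated molecules at ωB97M-V/def2-TZVP//B3LYP-D3(BJ)/def2-SVP in the gas phase goes with the shorter O5-C6 distance at the transition state.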